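`C[CH:8]=[C:1]=N.N=[C:6]=[C:3]=O`

Let us put the ring on the board: four carbons, C8, C1, C3 and C6, and every bond that changes in this reaction lies on the edge of that ring. C8 and C1 come from one molecule, `C[CH:8]=[C:1]=N`, where C8 carries a methyl group and a hydrogen, and C1 sits between C8 and a nitrogen with a double bond drawn to each side. C3 and C6 come from the other molecule, `N=[C:6]=[C:3]=O`, where C3 bears the oxygen and C6 bears the nitrogen, again with cumulated double bonds. The product we draw as `[H]/N=[C:6]1\[C:3](=O)/[C:1](=N\[H])[CH:8]1C`, a ring of four carbons with a ketone group flanked by two imine groups, and the methyl-bearing carbon closing the square.

Now we read off the changes. C8-C6 forms. C1-C3 forms. C8-C1 drops to a single bond, and C3-C6 drops to a single bond as well. So two new bonds close the square, and the two edges that were already there give up their double-bond character.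

What do we want to know as we walk along the path? Where does the transition state lie? How high is it? And do the two new bonds close together or one after the other?

We need two conventions on the board. For the energies, the level is B3LYP-D3(BJ)/def2-SVP in the gas phase and the energies are given in electronic energy, unless something else is named; a barrier is counted from the complex of the two partners. For the bonding, by bond order is meant the Wiberg bond order in the IAO basis, by charge the IAO charge.

We start at the reactant end and look at the two gaps across the square, the one between C8 and C6 and the one between C1 and C3. The calculation finds that at 3% of the stretch of the path in which the bonds change the electronic energy at B3LYP-D3(BJ)/def2-SVP in the gas phase is 5.8 kcal/mol above the complex of the two partners, with C8-C6 at 2.57 Å (bond order 0.07), C1-C3 at 2.43 Å (0.09).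

From here we keep our eyes on the same two distances and on the energy, and we walk on until the energy stops climbing. Where is that place on the path? In the computed profile the transition state comes at 28% of the stretch of the path in which the bonds change. At that place we again look at the two open edges of the square: at 28% of the stretch of the path in which the bonds change the electronic energy at B3LYP-D3(BJ)/def2-SVP in the gas phase is 10.6 kcal/mol above the complex of the two partners, with C8-C6 at 2.41 Å (bond order 0.20), C1-C3 at 2.06 Å (0.32).

The height of that top is the number we put beside the arrow. The path's own value is a barrier of 10.6 kcal/mol in electronic energy above the complex of the two partners at B3LYP-D3(BJ)/def2-SVP in the gas phase. On the same geometries, a second functional with a bigger basis yields a barrier of 11.8 kcal/mol in electronic energy above the complex of the two partners at ωB97M-V/def2-TZVP//B3LYP-D3(BJ)/def2-SVP in the gas phase.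

One question is still open on the board, the one about the sequence of the two closing edges, and for this we look at the whole stretch and ask where each new bond passes the middle of its own change. For the edge between the two central carbons of the cumulated systems, C1-C3 reaches half of its change at 37% of the stretch of the path in which the bonds change. For the edge that ends on the methyl-bearing carbon, C8-C6 reaches half of its change at 58% of that stretch. As for the sequence itself, along the path C8-C6 lags behind C1-C3.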